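Which bonds have to be made and broken in `N#C[C:7]1=[C:3](C#N)[C@@H:4]2[CH2:8][CH2:11][C@H:9]1[CH:6]=[C:1]2c1ccc(F)cc1>>N#C[c:7]1[c:3](C#N)[cH:4][c:1](-c2ccc(F)cc2)[cH:6][cH:9]1.[CH2:8]=[CH2:11]`? C4-C8 and C9-C11 break. No new bond forms between atoms that were apart, and every other change at the labelled atoms is a change of bond order.

What do those two bonds hold together in the reactant `N#C[C:3]1=[C:7](C#N)[C@@H:9]2[CH:6]=[C:1](c3ccc(F)cc3)[C@H:4]1[CH2:8][CH2:11]2`? C4 and C9 are the bridgeheads of a bicyclic skeleton, each with one hydrogen, and three bridges of two carbons join them. One bridge is C3 and C7, linked by a double bond, with a cyano group on each. The second is C1 and C6, also linked by a double bond, with a fluorophenyl group on C1 and a hydrogen on C6. The third is C8 and C11, two methylene carbons linked by a single bond.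

What is left when the third bridge leaves? C4, C3, C7, C9, C6 and C1 remain as a six-membered ring, and that ring carries both cyano groups in `N#Cc1ccc(-c2ccc(F)cc2)cc1C#N`. The two methylene carbons depart as `[CH2:8]=[CH2:11]`, and C11-C8 rises to a double bond. As drawn, this is a retro-Diels-Alder reaction.

How do the ring bonds change? C4-C3, C4-C1, C7-C9 and C9-C6 gain double-bond character. C3-C7 and C6-C1, double in the reactant, become bonds of the product ring.

Where do the substituents end up? The cyano groups stay on C3 and C7, which are neighbours in the product ring. The fluorophenyl group stays on C1, across the ring from C7. None of these groups stands on C4, C9, C8 or C11, the atoms of the two breaking bonds.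

How high is the saddle point between the bicycle and these two products?

Energies are electronic, at B3LYP-D3(BJ)/def2-SVP; the barrier is counted from the minimum at the reactant end of the path; each number in a solvent rests on single points at the gas-phase geometries and is set against the gas phase; 0.5 kcal/mol or less counts as about the same. The calculation finds a barrier of 30.9 kcal/mol in the gas phase for this step. Acetonitrile lowers the barrier by 1.1 kcal/mol in the conductor-like model and lowers it by 0.3 kcal/mol in SMD: the second counts as about the same as in the gas phase. Toluene lowers the barrier by 0.5 kcal/mol in the conductor-like model and raises it by 0.3 kcal/mol in SMD: both count as about the same as in the gas phase. Acetonitrile leaves the barrier 0.6 kcal/mol below where toluene leaves it, both in the conductor-like model.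

Which atoms are the labelled ones?

By charge is meant the IAO charge. The labelled atoms are the bridgeheads C4 and C9, the cyano-bearing C3 and C7, C1 with its fluorophenyl group, C6 with its hydrogen, and the methylene carbons C8 and C11; at them C4-C8 and C9-C11 break, C11-C8 rises to a double bond, C4-C3, C4-C1, C7-C9 and C9-C6 gain double-bond character, and C3-C7 and C6-C1 become bonds of the product ring. Signs aside, the labelled atoms bear about as much charge at the transition state as at the reactant end of the path. Take 100 steps computed alike whose labelled atoms bear about as much charge, signs aside, at the transition state: acetonitrile in the conductor-like model lowers the barrier in 46 of them, leaves it about the same in 36 and raises it in 18; this step is among the 46 with the lower barrier; in SMD acetonitrile leaves this step's barrier about the same.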